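Let us stand at the board and read what is drawn: `C1CC1[NH2+:5][BH3-:8].CCC[N:9]=[CH2:4]>>C1CC1[NH:5][BH2:8].CCC[NH:9][CH3:4]`. The molecule on the left holds a cyclopropyl ring of three carbons. That ring sits on N5. N5 also carries H5 and a second hydrogen, and it is bonded to B8, with a formal positive charge on N5 and a formal negative charge on B8. B8 carries H8 and two other hydrogens. In the molecule on the right, N9 carries a propyl group and is joined by a double bond to C4, a methylene end. As drawn, N9 has no hydrogen and C4 has two.

Comparing the two sides, H5 moves from N5 to N9, and H8 moves from B8 to C4. Two bonds form, H5-N9 and H8-C4, and two break, H5-N5 and B8-H8, while C4-N9 drops to a single bond. The step drawn here, read from left to right, is a transfer of two hydrogens from an amine borane to an imine.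

A word on our conventions: unless the sentence names something else, read every energy as electronic energy at B3LYP-D3(BJ)/def2-SVP in the gas phase and every barrier as measured from the complex of the two partners. Likewise, the bond orders are of Wiberg's kind, in the IAO basis and the charges are IAO charges.

Now we put H5 and H8 on the board, each with the atom it leaves and the atom it reaches. The point at 25% of the stretch of the path in which the bonds change has an electronic energy at B3LYP-D3(BJ)/def2-SVP in the gas phase of 14.1 kcal/mol above the complex of the two partners, with 1.58 Å for H5-N9 (bond order 0.18), 1.79 Å for H8-C4 (0.13), 1.07 Å for H5-N5 (0.71), 1.24 Å for B8-H8 (0.82).

Where does the transition state lie? The transition state comes at 43% of the stretch of the path in which the bonds change. How high does it stand? The climb comes out as a barrier of 18.1 kcal/mol at B3LYP-D3(BJ)/def2-SVP in the gas phase, in electronic energy, above the complex of the two partners. Beside it we write a barrier of 23.1 kcal/mol at ωB97M-V/def2-TZVP//B3LYP-D3(BJ)/def2-SVP in the gas phase, in electronic energy, above the complex of the two partners. And how far have the bond changes come there? Judged by how far the bond changes have come at the transition state, 37% on average (under 40% early, over 60% late), the transition state is early; the per cent of the stretch says where it lies on the way, which is another measure.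

Do H5-N9 and H8-C4 change together or one after the other? Along the path H5-N9 and H8-C4 change together. How do these two bonds stand at the transition state? H8-C4 and H5-N9 are about equally far along at the transition state. Where along the stretch does each of the four bonds reach the midpoint of its change? H5-N9 has made half of its change by 48% of the stretch of the path in which the bonds change, and H8-C4 has made half of its change by 50% of that stretch. For the bonds that break, H5-N5 has made half of its change by 47% of that stretch, and B8-H8 has made half of its change by 48% of that stretch. The path has a single stage.

We go on along the path and read H5-N5 and B8-H8 once more, with H5-N9 and H8-C4 beside them. The point at 100% of the stretch of the path in which the bonds change has an electronic energy at B3LYP-D3(BJ)/def2-SVP in the gas phase of 13.7 kcal/mol below the complex of the two partners, with 1.01 Å for H5-N9 (bond order 0.88), 1.12 Å for H8-C4 (0.88), 2.02 Å for H5-N5 (0.03), 1.96 Å for B8-H8 (0.06). From the point at 100% of that stretch the energy has 9.1 kcal/mol yet to fall to the minimum at the product end of the path. The calculation gives a reaction energy of -22.8 kcal/mol at B3LYP-D3(BJ)/def2-SVP in the gas phase, in electronic energy, between the minima at the two ends of the path.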